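All the forecaster could see were the structures and the bonds that change; it could see no number of the calculation. The reaction as drawn is `N#C[C:6]1=[CH:9]C[CH:8]=[CH:7]1.CCOC(=O)[C:2]#[CH:5]>>CCOC(=O)[C:2]1=[CH:5][C@@H:9]2C[C@H:8]1[CH:7]=[C:6]2C#N`.

The step drawn here, read from left to right, is a Diels-Alder reaction with an alkyne as the dienophile.

Turning an acyl group about its bond to the alkyne carbon can give more than one saddle point, and only one of them is given here, so its barrier is not shown to be the lowest; in a check of twelve reactions of ester and ketone alkynes (b3lyp-d3bj with def2-svp, three starts each, one group turned) two or three were found, the next about as high as the lowest on ten.

Partner A is `N#C[C:6]1=[CH:9]C[CH:8]=[CH:7]1`, which bears C6, C7, C8 and C9, and partner B is `[CH:5]#[C:2]C(=O)OCC`, which bears C2 and C5. In partner A, C6 carries the cyano group and stands between C9 and C7, and a methylene carbon links C9 to C8. C9 and C8 are the ends of the diene. In partner B, C2 carries the ester group and C5 carries a hydrogen. Two bonds form, C9-C5 and C8-C2. C6-C7 rises to a double bond, while C9-C6 and C7-C8 drop to single bonds, and C5-C2 goes from triple to double.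

The forecaster reasoned that the cyano group would deactivate the diene. It expected the alkyne to react sluggishly as well, and it judged that the barrier should be raised on both counts. The forecaster thought that the cyano group would draw density away from C6 and its neighbours, and it expected C8 to be the richer end of the diene. That end should bond ahead of the other, to the carbon bearing the ester group. The forecaster concluded that C8-C2 should be the shorter forming bond at the transition state and C9-C5 the longer one. The forecaster argued that both distances would remain above bonding values and that the alkyne would stay nearly linear. It concluded that the transition state should be early.

What has to be known first? Has the search found a saddle point at all? The optimised structure has a single imaginary frequency of 462i cm-1.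

Energies come next. Unless something else is named, an energy here is an electronic energy at PBE0-D3(BJ)/def2-TZVP on geometries from B3LYP-D3(BJ)/def2-SVP in the gas phase and a barrier is counted from the separated molecules. Where does the path end? The step closes with a reaction energy of -48.4 kcal/mol in electronic energy between the separate, relaxed molecules of the two sides at PBE0-D3(BJ)/def2-TZVP//B3LYP-D3(BJ)/def2-SVP in the gas phase.

What does the crossing cost each partner, and what comes back from their contact? The 14.2 kcal/mol of electronic energy to distort partner A, the 9.3 kcal/mol of electronic energy to distort partner B and the electronic interaction energy of -14.0 kcal/mol between them add up to the barrier of 9.5 kcal/mol in electronic energy above the separated molecules at B3LYP-D3(BJ)/def2-SVP in the gas phase.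

Now the climb itself. The calculation gives a barrier that comes to 9.3 kcal/mol in electronic energy above the separated molecules at PBE0-D3(BJ)/def2-TZVP//B3LYP-D3(BJ)/def2-SVP in the gas phase. The blind forecast of 19.0 kcal/mol for the barrier in electronic energy above the separated molecules at PBE0-D3(BJ)/def2-TZVP//B3LYP-D3(BJ)/def2-SVP in the gas phase came out 9.7 kcal/mol too high.

The geometry of the saddle point is the next thing to check. The optimised structure places C9-C5 at 2.02 Å at the transition state. The forecast of 2.32 Å for C9-C5 came out 0.30 Å too long.

What of the other forming bond? Here the saddle point has C8-C2 at 2.55 Å. The forecast of 2.18 Å for C8-C2 came out 0.37 Å too short.

How long must these contacts finally be? The product has C9-C5 at 1.53 Å at the product end of the path and C8-C2 at 1.54 Å.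

How much bonding stands behind the lengths at the saddle point? By bond order is meant the Wiberg bond order in the IAO basis, by charge the IAO charge, at B3LYP-D3(BJ)/def2-SVP. The calculation finds a bond order of 0.44 for C9-C5 at the transition state and a bond order of 0.19 for C8-C2. Around the ring of partner A there stand a bond order of 1.29 for C6-C7, a bond order of 1.33 for C9-C6 and a bond order of 1.57 for C7-C8. Partner B keeps a bond order of 2.42 for C5-C2.

Which bond carries the motion across the saddle point? Of the stretching of the two forming bonds in the imaginary mode, C9-C5 makes up 83%.

Do the bonds change in separate stages? Along the path the bonds change in one stage. And in what sequence? Along the path C9-C5 changes before C8-C2.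

How far has each forming bond come by the saddle point? C9-C5 has covered 43% of the way to its product bond order at the transition state, and C8-C2 has covered 20% of the way to its product bond order. On average the two forming bonds stand at 32% of their change in bond order. The blind forecast that the transition state would be early holds: the transition state is early. On the same geometries the more reliable ωB97M-V/def2-TZVP gives this step a barrier of 15.8 kcal/mol and a reaction energy of -43.4 kcal/mol.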